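Start with the ring of six atoms that the saddle point of this reaction holds, the ring in which the bonds change: `F/[CH:7]=[CH:9]\[O:6][CH2:2][C:1]#[CH:8]>>F[C@@H:7]([CH:8]=[C:1]=[CH2:2])[CH:9]=[O:6]`. The step drawn here, read from left to right, is a propargyl Claisen-type [3,3]-sigmatropic rearrangement to an allene.

What do you have on the left? An open-chain ether, and O6 is its centre. O6 carries two carbons. On one side stands C9, joined by a double bond to C7. On the other side stands C2, a methylene carbon, joined to C1, and C1 is joined to C8 by a triple bond. Walk along the chain and you pass C7, C9, O6, C2, C1 and C8, with C7 and C8 as its two ends.

What sits on these atoms? C7 bears the fluorine and one hydrogen. C9 bears one hydrogen. C2 bears two hydrogens, C1 bears none, and C8 bears one, the hydrogen of a terminal alkyne.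

And on the right? Now you have an aldehyde. C9 keeps its hydrogen and is the aldehyde carbon, with O6 as its oxygen. C7 still carries the fluorine and its hydrogen, and it is now a stereocentre, drawn with one configuration. It is bonded to C9 on one side and to C8 on the other. C8, C1 and C2 make up the allene, and C2 is its methylene end. So the fluorine stands on the carbon between the aldehyde group and the allene.

Which bonds must change? Read them off the two structures. C7-C8 forms, joining the two ends of the chain. O6-C2 breaks, parting the oxygen from the methylene carbon. C9-O6 rises to a double bond, and C7-C9 drops to a single bond. C2-C1 rises to a double bond, and C1-C8 goes from a triple bond to a double bond. The bond to the fluorine stays as drawn.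

How far have C7-C8 and O6-C2 come at the saddle point, and where does this step stand among its like?

Counted from the minimum at the reactant end of the path, the energies are electronic, at B3LYP-D3(BJ)/def2-SVP in the gas phase; how far a bond has come is measured by the share made of its change in Wiberg bond order from end to end of the path. The barrier comes to 28.0 kcal/mol, the reaction energy to -23.3 kcal/mol. The saddle point has C7-C8 at 2.25 Å (bond order 0.30) and O6-C2 at 1.84 Å (bond order 0.49). On the mean the two forming and breaking bonds have come 39% of their way at the saddle point; the 206 steps of its class computed alike show a median of 39%, eight of ten between 35% and 40%: this step lies at that median. Of these steps the half with a reaction energy of -23.6 kcal/mol or under has its saddle points at a median of 38%, the other half at 40%: in this class the bonds have come less far at the saddle points of the more downhill steps; this step is of the less downhill half. Beside two other classes computed alike, from the most downhill on, each with its median reaction energy and the median of how far the bonds have come at its saddle points: 163 steps of the kind a 1,3-dipolar cycloaddition of a nitrile imine to an alkyne: -107.9 kcal/mol, 15%; this step's own class, 206 steps: -23.6 kcal/mol, 39%; 648 steps of the kind a [1,5]-sigmatropic hydrogen shift: -1.4 kcal/mol, 49%. A next step of this step's class has 4 points to allow for around the class's median: eight of ten or more of its steps keep within that; less far the more downhill that next step is.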